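In `CCC/[C:5](=[N:6]\C)[C:8](C)=[N+:9]=[N-:2]>>CCC[c:5]1[n:6](C)[n:2][n:9][c:8]1C`, the bond that has to be made is N6-N2, and the drawing marks no bond for breaking. As drawn, from left to right, this step is a ring closure of an alpha-diazoimine to a 1,2,3-triazole. The new bond joins the two ends of a chain of five atoms. N2 is the terminal nitrogen of the diazo unit and is bonded to N9; N9 is bonded to C8, C8 to C5, and C5 carries the imine double bond to N6. Which groups stand on these atoms? A methyl group is on C8, a propyl group is on C5 and a methyl group is on N6, while N2 carries no substituent. The product `CCC[c:5]1[c:8](C)[n:9][n:2][n:6]1C` holds a five-membered ring of three nitrogen atoms and two carbon atoms. Read as one Kekulé form of this ring, C5-C8 rises to a double bond and N6-C5 and C8-N9 drop to single bonds, while N9-N2 is drawn double on both sides.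

How close have N6 and N2 come when the saddle point is reached? The optimised structure has an N6-N2 distance of 2.38 Å at the transition state, and the path ends with an N6-N2 distance of 1.35 Å at the product end of the path. Charges are IAO charges and bond orders are Wiberg bond orders in the IAO basis, at B3LYP-D3(BJ)/def2-SVP. How far has the new bond come in these terms? N6-N2 stands at 15% of its change in bond order at the transition state, with a bond order of 0.25 for N6-N2. And the bonds along the chain? The same structure has a bond order of 1.12 for C5-C8, a bond order of 1.73 for N6-C5 and a bond order of 2.23 for N9-N2. Where between reactant and product does this structure lie? The transition state is early.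

Do the two ends of the new bond pass electrons from one to the other on the way to the saddle point? At the imine end, the calculation places -0.33 e on N6 at the reactant end of the path and -0.29 e on N6 at the transition state. At the diazo end stand -0.11 e on N2 at the reactant end of the path and -0.07 e on N2 at the transition state.

How high is the climb to this structure, and where does the step end? What follows is electronic energy at ωB97M-V/def2-TZVP on geometries from B3LYP-D3(BJ)/def2-SVP in the gas phase wherever nothing else is named, with each barrier counted from the reactant at its lowest located minimum. The calculation finds a barrier of 8.3 kcal/mol in electronic energy above the reactant at its lowest located minimum at ωB97M-V/def2-TZVP//B3LYP-D3(BJ)/def2-SVP in the gas phase. For the closure of the ring as a whole, the computed balance is a reaction energy in electronic energy between the separate, relaxed molecules of the two sides at ωB97M-V/def2-TZVP//B3LYP-D3(BJ)/def2-SVP in the gas phase that comes to -31.3 kcal/mol.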